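How far does the barrier of the step `C[CH2:1][C@@H:6](N)[C@H:7](C)[O:8]N>>C[CH2:1][C@H:7](C)[C@@H:6](N)[O:8]N` differ between two kinds of calculation on one set of geometries, does this step lie inside the span of its class, and what is to be allowed for on a next step of that class?

The reactant is a neutral open chain in which the bonded carbons C6 and C7 carry the groups that react: C6 bears an amino group, a hydrogen and an ethyl group attached through its methylene carbon C1, and C7 bears a methyl group, a hydrogen and the oxygen O8, whose other neighbour is the nitrogen of a terminal amino group. In this step a carbon-carbon bond forms, a carbon-oxygen bond forms, a carbon-carbon bond breaks and a carbon-oxygen bond breaks; the steps of its class, steps that start from one molecule, taken from two public data sets and computed anew, all share this pattern of bonds between the same elements. Of a structure only the changing bonds, and which of them have an atom in common, decide on membership; 10 non-hydrogen atoms is the largest member's size.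

C6-C1 breaks, C7-O8 breaks, C7-C1 forms and C6-O8 forms. At the saddle point the reacting atoms C1, C6, C7 and O8 make up a ring of four atoms. The product is an isomer, also an open chain, in which C6 bears the amino group, a hydrogen and O8, and C7 bears the methyl group, a hydrogen and the ethyl group through C1.

Geometries from B3LYP-D3(BJ)/def2-SVP; on them electronic energies in the gas phase, barriers from the minimum at the reactant end of the path. From B3LYP-D3(BJ)/def2-SVP to ωB97M-V/def2-TZVP this step's barrier goes from 87.9 kcal/mol to 93.7 kcal/mol: by +5.8 kcal/mol. In its class, 95 steps computed alike, the same change comes to +4.9 kcal/mol in the median and to between +1.5 kcal/mol and +8.1 kcal/mol in eight of ten: this step lies inside that span. For a next step computed alike expect the barrier at ωB97M-V/def2-TZVP within 3.4 kcal/mol of its barrier at B3LYP-D3(BJ)/def2-SVP plus the class's median: the sum lay that near in eight of ten or more of the steps counted. If nothing is added, this step's barrier at B3LYP-D3(BJ)/def2-SVP is 5.8 kcal/mol off the one at ωB97M-V/def2-TZVP; with the median added the sum reads 92.8 kcal/mol and misses by 0.9 kcal/mol: within the allowance. The 95 steps counted include this step.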